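As drawn, `[SH-:4].C[N+:2](C)(C)[CH2:6]c1ccc(F)cc1>>Fc1ccc([CH2:6][SH:4])cc1.C[N:2](C)C` has a methylene carbon, C6, between a benzene ring with fluorine para to it and N2, a positively charged nitrogen with three methyl groups. The other partner is an anion, with the negative charge on S4. The S4-C6 bond forms and the C6-N2 bond breaks. An anion and a cation go in, and two neutral molecules come out. As drawn, from left to right, this step is a bimolecular nucleophilic substitution at an onium salt by an anion.

The forecaster reasoned that a large, soft sulfur anion should attack carbon readily. It expected the ring on C6 to help the transition state by conjugation. The forecaster thought that a neutral amine would be a good leaving group. Against that, it expected trimethylamine to leave less readily than a halide. The forecaster assumed that the continuum would screen the pull between the two ions. The forecaster weighed these points to arrive at a figure for the barrier. The forecaster reasoned that a strong carbon-sulfur bond would replace a weaker carbon-nitrogen bond at a quaternary centre, a mistaken ranking by the usual bond energies, which make the carbon-sulfur bond the weaker one. It expected the formal charges to cancel. The polar continuum should temper the energy released, but the step should still release energy.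

Unless something else is named, barriers are counted from the separated molecules and given in electronic energy, in a conductor-like polarizable continuum model of acetonitrile, at ωB97M-V/def2-TZVP//B3LYP-D3(BJ)/ma-def2-SVP (with p functions on hydrogen); the geometries were optimised in that medium too. For this saddle point the calculation gives a 23.6 kcal/mol barrier in electronic energy above the separated molecules at ωB97M-V/def2-TZVP//B3LYP-D3(BJ)/ma-def2-SVP (with p functions on hydrogen) in a conductor-like polarizable continuum model of acetonitrile. On the barrier, the blind forecast of 12.0 kcal/mol for the barrier in electronic energy above the separated molecules at ωB97M-V/def2-TZVP//B3LYP-D3(BJ)/ma-def2-SVP (with p functions on hydrogen) in a conductor-like polarizable continuum model of acetonitrile turned out 11.6 kcal/mol too low.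

Zero-point energy is the first correction, and the same saddle point then shows a 21.4 kcal/mol barrier in electronic energy with zero-point energy above the separated molecules at ωB97M-V/def2-TZVP//B3LYP-D3(BJ)/ma-def2-SVP (with p functions on hydrogen) in a conductor-like polarizable continuum model of acetonitrile. Enthalpy comes next, with a 21.7 kcal/mol barrier in enthalpy above the separated molecules at ωB97M-V/def2-TZVP//B3LYP-D3(BJ)/ma-def2-SVP (with p functions on hydrogen) in a conductor-like polarizable continuum model of acetonitrile. The free energy of activation is the free-energy difference between the saddle point and the separated molecules at a stated temperature and standard state. Its first form here is a 28.7 kcal/mol barrier in free energy (harmonic, 1 atm) above the separated molecules at ωB97M-V/def2-TZVP//B3LYP-D3(BJ)/ma-def2-SVP (with p functions on hydrogen) in a conductor-like polarizable continuum model of acetonitrile. Giving the low modes their own treatment yields a 29.6 kcal/mol barrier in free energy (low modes after Grimme, 1 atm) above the separated molecules at ωB97M-V/def2-TZVP//B3LYP-D3(BJ)/ma-def2-SVP (with p functions on hydrogen) in a conductor-like polarizable continuum model of acetonitrile. A change of standard state brings a 26.8 kcal/mol barrier in free energy (harmonic, 1 M) above the separated molecules at ωB97M-V/def2-TZVP//B3LYP-D3(BJ)/ma-def2-SVP (with p functions on hydrogen) in a conductor-like polarizable continuum model of acetonitrile and a 27.7 kcal/mol barrier in free energy (low modes after Grimme, 1 M) above the separated molecules at ωB97M-V/def2-TZVP//B3LYP-D3(BJ)/ma-def2-SVP (with p functions on hydrogen) in a conductor-like polarizable continuum model of acetonitrile.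

The geometries can also stay fixed while the method changes. On the geometries optimised at B3LYP-D3(BJ)/ma-def2-SVP (with p functions on hydrogen), the saddle point's and those of the minima on both sides, the barrier in electronic energy above the separated molecules in a conductor-like polarizable continuum model of acetonitrile comes to 18.6 kcal/mol at B3LYP-D3(BJ)/ma-def2-SVP (with p functions on hydrogen), 15.4 kcal/mol at B3LYP-D3(BJ)/def2-TZVP, 24.8 kcal/mol at M06-2X/def2-TZVP and 23.6 kcal/mol at ωB97M-V/def2-TZVP.

The step ends with a -3.5 kcal/mol reaction energy in electronic energy between the minima at the two ends of the path at ωB97M-V/def2-TZVP//B3LYP-D3(BJ)/ma-def2-SVP (with p functions on hydrogen) in a conductor-like polarizable continuum model of acetonitrile. The same two minima show a 0.8 kcal/mol reaction energy in electronic energy between the minima at the two ends of the path at B3LYP-D3(BJ)/ma-def2-SVP (with p functions on hydrogen) in a conductor-like polarizable continuum model of acetonitrile. The separated molecules give a -4.7 kcal/mol reaction energy in electronic energy between the separate, relaxed molecules of the two sides at ωB97M-V/def2-TZVP//B3LYP-D3(BJ)/ma-def2-SVP (with p functions on hydrogen) in a conductor-like polarizable continuum model of acetonitrile. The blind forecast of -35.0 kcal/mol for the reaction energy in electronic energy between the separate, relaxed molecules of the two sides at ωB97M-V/def2-TZVP//B3LYP-D3(BJ)/ma-def2-SVP (with p functions on hydrogen) in a conductor-like polarizable continuum model of acetonitrile turned out 30.3 kcal/mol too low.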